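Two structures in front of me, and a forecast to go through. The forecaster thought first of a cycloaddition between a ring with four carbons to offer and an alkene with two. I follow that line to its end.

I fix the names. Partner A is `Br[c:1]1[cH:2][cH:3]o[cH:5]1`, which bears C1, C2, C3 and C5, and partner B is `[CH2:6]=[C:7](F)C(=O)OC`, which bears C6 and C7. The labelled reaction is `Br[c:1]1[cH:2][cH:3]o[cH:5]1.COC(=O)[C:7](F)=[CH2:6]>>COC(=O)[C@@:7]1(F)[C@@H:3]2O[C@@H:5]([C:1](Br)=[CH:2]2)[CH2:6]1`. I read the bonds off the drawing. C3-C7 forms. C5-C6 forms. C3 and C5 are the two ring carbons next to the ring oxygen. C1 carries the bromine. C6 is the methylene end of the alkene. C7 carries the fluorine and the ester group. In the product the oxygen bridges C3 and C5, and the double bond stands between C1 and C2, while C1-C5, C2-C3 and C6-C7 have become single bonds.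

Now the reasoning on the barrier. The forecaster reasoned that the ester group and the fluorine pull electrons out of the alkene. It reasoned that the filled orbital of the ring would therefore donate into the empty orbital of the alkene. The bromine was thought to weaken the ring as a donor slightly. The forecaster argued that the ring would be reluctant, because it must give up the stabilisation of its cyclic conjugation. The barrier should then be moderate, above that of an open-chain diene with the same alkene but not prohibitive.

Next, the two lengths. The forecaster expected the two new bonds to be unequal at the transition state. It reasoned that C6 has the larger coefficient in the empty orbital and is free of substituents, so the bond to C5 should be the shorter one. It reasoned that C7, loaded with two groups, would be the weaker electrophile in orbital terms, so the bond to C3 should be the longer one. The bromine was expected to change this pattern little.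

Then the position. The forecaster pictured the new bonds at unequal stages of their making and the ring still fairly flat. It concluded that the transition state would be central.

That is the forecast. I turn to the calculation, geometry before energy. The reacting atoms form a ring of six atoms at the saddle point, which is endo, with the ester carbonyl group s-cis to the C6-C7 double bond. The path has a single stage. The vibration that marks the saddle point is a single imaginary frequency of 517i cm-1.

I take the bond at the substituted carbon. The optimised saddle point has C3-C7 measuring 2.35 Å at the transition state. The forecast of 2.50 Å for C3-C7 was 0.15 Å too long, which counts as a hit.

Now the bond at the methylene end. Here I find C5-C6 measuring 1.94 Å. On this length, the forecast of 2.15 Å for C5-C6 was 0.21 Å too long.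

How far have the bonds come? I need a convention: bond orders are Wiberg bond orders in the IAO basis and charges are IAO charges, at B3LYP-D3(BJ)/def2-SVP. By that count, C3-C7 has covered 31% of the way to its product bond order at the transition state, and C5-C6 has covered 56% of the way to its product bond order. As a single figure, the two forming bonds have made 43% of their change in bond order on average. For the place of the saddle point on the path, the blind forecast that the transition state would be central holds: the saddle point is central.

A look at where the charge goes. In the computed structure, partner A has given up 0.16 e of charge at the transition state. The orbitals give a gap of 5.0 eV from the HOMO of partner A to the LUMO of partner B at B3LYP-D3(BJ)/def2-SVP.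

Now the energy. The convention comes before any value: barriers are counted from the separated molecules; unless something else is named they are given in enthalpy, in the gas phase, at ωB97M-V/def2-TZVP//B3LYP-D3(BJ)/def2-SVP. I check what each partner pays to reach its shape. In the split of the barrier, the 20.2 kcal/mol of electronic energy to distort partner A, the 13.7 kcal/mol of electronic energy to distort partner B and the electronic interaction energy of -19.3 kcal/mol between them add up to the barrier of 14.6 kcal/mol in electronic energy above the separated molecules at B3LYP-D3(BJ)/def2-SVP in the gas phase.

What remains is the height that was guessed at. The calculation arrives at a barrier of 19.5 kcal/mol in enthalpy above the separated molecules at ωB97M-V/def2-TZVP//B3LYP-D3(BJ)/def2-SVP in the gas phase. The blind forecast of 21.0 kcal/mol for the barrier in enthalpy above the separated molecules at ωB97M-V/def2-TZVP//B3LYP-D3(BJ)/def2-SVP in the gas phase was 1.5 kcal/mol too high, which counts as a hit.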